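As drawn, the reaction `CC(C)(C)[S-:5].[CH3:1][Br:4]>>CC(C)(C)[S:5][CH3:1].[Br-:4]` brings an anionic sulfur to a methyl carbon. S5 carries the formal negative charge and is bonded to a quaternary carbon with three methyl groups. C1 bears three hydrogens and the bromine Br4, and nothing else. For naming, partner A is `CC(C)(C)[S-:5]`, which bears S5, and partner B is `[CH3:1][Br:4]`, which bears C1 and Br4. Two bonds are at stake: S5-C1 forms, and C1-Br4 breaks, so that bromide leaves with the negative charge.

What would one expect from these structures alone? A forecaster who saw no computed number reasoned that a methyl carbon should be open to attack opposite the leaving group. It reasoned that bromide should leave readily, with its charge supported by the polar medium. The forecaster thought that the three methyl groups next to sulfur would strengthen the nucleophile, and it thought that they would cost little against so small an electrophile. Counting from the complex was expected to add only a small amount to the climb. On geometry, the forecaster pictured a sulfur-carbon contact that would still be long, since sulfur was thought to be a large atom. The leaving bond was expected to be clearly stretched. The forecaster argued that a diffuse sulfur could begin bonding at long range without much bond order, so the breaking bond should be the one further along.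

The optimised saddle point has 2.72 Å for S5-C1 and 2.29 Å for C1-Br4 at the transition state, with an angle S5-C1-Br4 of 180° at the transition state. For reference, the path runs from C1-Br4 measuring 1.97 Å at the reactant end of the path to S5-C1 measuring 1.82 Å at the product end of the path. On the forming contact, the blind forecast of 2.45 Å for S5-C1 at the transition state came out 0.27 Å too short. The forecast of 2.42 Å for C1-Br4 came out 0.13 Å too long, which counts as a hit.

How far has each bond come? A convention is needed here: bond orders are Wiberg bond orders in the IAO basis and charges are IAO charges, at B3LYP-D3(BJ)/ma-def2-SVP (with p functions on hydrogen). By that measure S5-C1 has covered 31% of the way to its product bond order at the transition state, and C1-Br4 has covered 37% of the way to its product bond order. Regarding which of the two has advanced further, the blind forecast that C1-Br4 would be further along than S5-C1 at the transition state has the numbers leaning in its favour: they put C1-Br4 ahead, though not by enough on every measure for a firm call. On the position between the two ends, this is an early transition state. Which partner gives electrons can be read from the fragment charges: partner A has given up 0.27 e of charge at the transition state. On the leaving atom the calculation finds a charge of -0.12 e on Br4 at the reactant end of the path and a charge of -0.49 e on Br4 at the transition state.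

Only now does the height of the climb become the question, and its convention must be fixed: the level is B3LYP-D3(BJ)/def2-TZVP//B3LYP-D3(BJ)/ma-def2-SVP (with p functions on hydrogen) in a conductor-like polarizable continuum model of acetonitrile and the energies are given in electronic energy, unless something else is named; a barrier is counted from the complex of the two partners; the geometries were optimised in that medium too. The step has a 4.4 kcal/mol barrier in electronic energy above the complex of the two partners at B3LYP-D3(BJ)/def2-TZVP//B3LYP-D3(BJ)/ma-def2-SVP (with p functions on hydrogen) in a conductor-like polarizable continuum model of acetonitrile. What does it cost to shape each partner for the saddle point? In the decomposition, the 0.1 kcal/mol of electronic energy to distort partner A, the 10.8 kcal/mol of electronic energy to distort partner B and the electronic interaction energy of -7.2 kcal/mol between them add up to the barrier of 3.7 kcal/mol in electronic energy above the separated molecules at B3LYP-D3(BJ)/ma-def2-SVP (with p functions on hydrogen) in a conductor-like polarizable continuum model of acetonitrile. The step ends with a reaction energy of -40.8 kcal/mol in electronic energy between the minima at the two ends of the path at B3LYP-D3(BJ)/def2-TZVP//B3LYP-D3(BJ)/ma-def2-SVP (with p functions on hydrogen) in a conductor-like polarizable continuum model of acetonitrile. For the height itself, the blind forecast of 13.0 kcal/mol for the barrier in electronic energy above the complex of the two partners at B3LYP-D3(BJ)/def2-TZVP//B3LYP-D3(BJ)/ma-def2-SVP (with p functions on hydrogen) in a conductor-like polarizable continuum model of acetonitrile came out 8.6 kcal/mol too high.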